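Question: what does the step `C[C:4]#[N+:7][CH2-:3].C[C:5]#[C:6]c1ccccc1F>>C[C:4]1=[N:7][CH2:3][C:5](C)=[C:6]1c1ccccc1F` do to its atoms, and where does it stand in its class?

C4 carries a methyl group and is triple-bonded to N7, which bears the positive formal charge; N7 is also bonded to C3, a methylene end with the negative formal charge. In the other molecule a triple bond joins C5 to C6; C5 carries a methyl group and C6 an ortho-fluorophenyl group. The step drawn here, read from left to right, is a 1,3-dipolar cycloaddition of a nitrile ylide to an alkyne.

The nitrile ylide offers the three-atom chain C4, N7, C3, and the alkyne offers C5 and C6. The product side holds one neutral molecule, a ring of five atoms. C4-C6 forms, joining the ylide carbon with the methyl group to the alkyne carbon with the aryl group. C3-C5 forms, joining the methylene end to the alkyne carbon with the methyl group. None of the drawn links is gone outright. C6-C5 drops to a double bond. The triple bond between C4 and N7 is drawn as a double bond in the product, and the formal charges on N7 and C3 are gone.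

The geometries come from B3LYP-D3(BJ)/def2-SVP and stay the same at both levels; each reaction energy is taken between the separate, relaxed molecules of the two sides; electronic energies in the gas phase are used throughout. At M06-2X/def2-TZVP this step's reaction energy is -90.0 kcal/mol; at ωB97M-V/def2-TZVP it is -95.9 kcal/mol: the reaction energy shifts by -5.9 kcal/mol. Among the 296 steps counted for this class, the same change of level shifts the reaction energy by -4.8 kcal/mol in the median, by -5.7 kcal/mol to -4.2 kcal/mol in eight of ten; this step, one of those counted, lies under that span. With a further step of this class in hand, the estimate of the reaction energy at ωB97M-V/def2-TZVP is the value at M06-2X/def2-TZVP less 4.8 kcal/mol, with a margin of 0.9 kcal/mol, as far as that span reaches from the median; what the margin covers is the shift's spread among the counted steps, not the error of either level. For this step the rule yields -90.0 kcal/mol less 4.8 kcal/mol, that is -94.8 kcal/mol; the value computed at ωB97M-V/def2-TZVP is -95.9 kcal/mol, a gap of 1.1 kcal/mol, outside the margin.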